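Which groups sit on the reacting atoms of `C/C=C/[CH:1]=[CH:8]\[CH:5]=[C:7](\C(F)(F)F)[CH3:9]>>C/C=C/[CH2:1]/[CH:8]=[CH:5]\[C:7](C(F)(F)F)=[CH2:9]`? At one end of the reacting stretch, C7 carries a trifluoromethyl group and the methyl carbon C9, and C9 holds the hydrogen H9. At the other end, C1 carries a propenyl group and one hydrogen. C5 and C8, between them, each carry one hydrogen and no further group.

As drawn, from left to right, this step is a [1,5]-sigmatropic hydrogen shift.

What kind of molecule is the reactant? It is an open-chain triene. Two of its three double bonds are C8-C1 and C7-C5, joined by the single bond C5-C8, and the third lies in the propenyl group, on the far side of C1. The three double bonds alternate with single bonds along the chain.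

Which atoms does the hydrogen link? The stretch C9, C7, C5, C8, C1 holds five carbons, and H9 is bonded to one end of it in the reactant and to the other end in the product.

Which bonds change? H9-C9 breaks and H9-C1 forms. C9-C7 rises to a double bond, and so does C5-C8. C7-C5 drops to a single bond, and C8-C1 does too. No carbon-carbon bond forms or breaks, and as drawn the bonds to the trifluoromethyl group and to the propenyl group are single in both structures.

What is new in the product? C1 bears two hydrogens, the former H9 among them, as a methylene link between the propenyl group and C8. C9 is a methylene end on C7, which still bears the trifluoromethyl group. C1 separates the propenyl double bond from a new diene that runs over C8, C5, C7 and C9.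

Counted from the reactant at its lowest located minimum; in this class one molecule passes through the saddle point; all at B3LYP-D3(BJ)/def2-SVP in the gas phase, the geometries and harmonic frequencies too. Added here is the change in zero-point energy, the energy that a molecule's vibrations keep even at absolute zero. A correction of -3.1 kcal/mol leads from 43.7 kcal/mol in electronic energy to 40.6 kcal/mol with zero-point energy. 610 reactions counted for the class: a median correction of -3.0 kcal/mol, four in five between -3.5 kcal/mol and -2.4 kcal/mol. What to try on a further reaction of the class: take off 3.0 kcal/mol, allow a margin of 0.6 kcal/mol; at least four cases in five stayed inside that. Here: 43.7 kcal/mol less 3.0 kcal/mol leaves 40.7 kcal/mol, against 40.6 kcal/mol computed: 0.1 kcal/mol apart, inside the margin.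

How often such an estimate holds was counted on some computed cases of the class; for further cases it may hold less often.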